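Start with the bonds, and read them off `Clc1cccc([C:6]#[N+:2][CH-:8][C:3](C2CC2)=[O:7])c1>>Clc1cccc(-[c:6]2[o:7][c:3](C3CC3)[cH:8][n:2]2)c1`. One bond has to be made, C6-O7, and none has to break outright. As drawn, from left to right, this step is a ring closure of a C-acyl nitrile ylide to an oxazole.

What else changes in the drawing? C6-N2 drops from a triple to a double bond, C3-O7 drops to a single bond, and C8-C3 rises to a double bond. The product holds a five-membered ring. In the reactant, O7 is doubly bonded to C3; in the product, O7 stands in the ring between C3 and C6.

What sits on the reacting atoms? C6 carries the chlorophenyl ring, C3 carries the cyclopropyl group, and C8 carries one hydrogen. As drawn, N2 bears the formal plus charge and C8 the formal minus charge.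

You now have some questions to put. How close are C6 and O7 at the saddle point? How far has each bond changed there? Does either end of the new bond change its charge on the way? How high is the climb, and where does the step end?

A word on conventions: charges are IAO charges and bond orders are Wiberg bond orders in the IAO basis, at B3LYP-D3(BJ)/def2-SVP.

Take the distance. The optimised saddle point shows a C6-O7 distance of 2.51 Å at the transition state, set beside a C6-O7 distance of 1.37 Å at the product end of the path. How far has the new bond come? C6-O7 has made 10% of its change in bond order at the transition state, with a C6-O7 bond order of 0.16. And the other bonds you picked out in the drawing? The same structure carries a C6-N2 bond order of 2.21, a C3-O7 bond order of 1.59 and a C8-C3 bond order of 1.21. Where does that put the saddle point between the two ends? The transition state is early.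

Now the charges on the two atoms that meet. You begin with C6 with a charge of 0.17 e at the reactant end of the path and arrive at C6 with a charge of 0.21 e at the transition state. On the other side, you begin with O7 with a charge of -0.51 e at the reactant end of the path and arrive at O7 with a charge of -0.51 e at the transition state.

How high is the climb? Unless the sentence names something else, read every energy as enthalpy at ωB97M-V/def2-TZVP on geometries from B3LYP-D3(BJ)/def2-SVP in the gas phase and every barrier as measured from the minimum at the reactant end of the path. Here is the climb across the functionals: the barrier in enthalpy above the minimum at the reactant end of the path in the gas phase, always with the saddle point and the minima on both sides as optimised at B3LYP-D3(BJ)/def2-SVP, comes to 0.4 kcal/mol at B3LYP-D3(BJ)/def2-SVP, -0.3 kcal/mol at B3LYP-D3(BJ)/6-31G(d), 0.7 kcal/mol at PBE0-D3(BJ)/def2-TZVP, 1.0 kcal/mol at ωB97X-D/def2-TZVP and 0.0 kcal/mol at ωB97M-V/def2-TZVP.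

What does a continuum around the molecule do to that? At B3LYP-D3(BJ)/def2-SVP, in electronic energy, the SMD (solvation model based on density) continuum model of acetonitrile in place of the gas phase raises the barrier, counted from the reactant at its lowest located minimum, by 1.7 kcal/mol.

And where does the step end? The path closes with a -45.8 kcal/mol reaction energy in enthalpy between the minima at the two ends of the path at ωB97M-V/def2-TZVP//B3LYP-D3(BJ)/def2-SVP in the gas phase.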